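What does this step do to its atoms, and what barrier does it carry?

The groups at the reacting atoms can be read off the drawing, `[H]/N=[CH:9]\[N:5](N)/[CH:7]=[N:3]/[H]>>[H]/N=[CH:9]\[NH:3]/[CH:7]=[N:5]/N`.

In this step a carbon-nitrogen bond forms, a carbon-nitrogen bond breaks, a carbon-nitrogen single bond becomes a double bond and a carbon-nitrogen double bond becomes a single bond; the steps of its class, steps that start from one molecule, taken from a public data set and computed anew, all share this pattern of bonds between the same elements.

For the class it counts which bonds change and which of them share an atom, nothing else in the molecule; no member has more than 9 non-hydrogen atoms.

The reactant is an open chain of five non-hydrogen atoms with one branch. N5 stands in the middle of the chain and bears an amino group as that branch, along with single bonds to C9 and C7. C9 carries one hydrogen and a double bond to an unlabelled nitrogen, which bears one hydrogen. C7 carries one hydrogen and a double bond to N3, and N3 bears one hydrogen as well. The four reacting atoms are N5, C9, N3 and C7, and at the saddle point they form a ring of four atoms. The bond N5-C9 breaks, and the new bond C9-N3 forms. N5-C7 rises to a double bond, and C7-N3 drops to a single bond. The product is an unbranched chain of six non-hydrogen atoms: N3 now stands between C9 and C7 and bears one hydrogen, and N5 bears the amino group and its double bond to C7.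

In this class one molecule passes through the saddle point; its barriers here are measured from the minimum at the reactant end of the path, at B3LYP-D3(BJ)/def2-SVP, gas phase, on that level's own geometries and harmonic frequencies.

A barrier with zero-point energy is the electronic barrier plus the change in the energy that vibrations retain at absolute zero.

-2.4 kcal/mol: that is the correction of this step, whose barrier is 51.4 kcal/mol in electronic energy and 49.0 kcal/mol with zero-point energy.

The class is counted over 76 steps: their median correction is -2.2 kcal/mol, and four in five of them fall between -3.1 kcal/mol and -1.5 kcal/mol; the step told here lies inside that range.

With only the electronic barrier of a further step in hand: take off 2.2 kcal/mol, keep 0.9 kcal/mol as margin; at least four of five counted steps lay inside.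

The rule's answer for this step is 49.2 kcal/mol, the calculated barrier 49.0 kcal/mol; they part by 0.2 kcal/mol: inside the margin.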